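You asked: which bonds change in this step, and what should I make of its barrier?

Start with what sits on the reacting atoms in the reaction as drawn: `N#C/[CH:8]=[CH:4]/C(F)(F)F.FC(F)(F)[C:10](=[O:2])[O:6][OH:5]>>N#C[C@@H:8]1[C@@H:4](C(F)(F)F)[O:5]1.FC(F)(F)[C:10]([OH:2])=[O:6]`. As drawn, from left to right, this step is an epoxidation of an alkene by a peracid (the Prilezhaev reaction).

The alkene carbons are C8 and C4, joined by a double bond, and each carries one hydrogen. C8 also carries the cyano group, and C4 carries the trifluoromethyl group, so each end of the alkene has one substituent besides its hydrogen. The other molecule is the peracid, trifluoroperacetic acid. Its carbon C10 carries a second trifluoromethyl group, a double bond to O2 and a single bond to O6. O6 is bonded to O5, and O5 carries H5, so the chain runs from the carbonyl oxygen O2 through C10, O6 and O5 to the hydrogen.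

Now take O5, the oxygen that passes from the peracid to the alkene. O5-O6 breaks, and O5-H5 breaks as well, so O5 parts from both of its partners in the peracid. On the alkene side, C8-O5 forms and C4-O5 forms, and C8-C4 drops to a single bond. The hydrogen H5 goes to the carbonyl oxygen: H5-O2 forms. In the same step C10-O2 drops to a single bond, and O6-C10 rises to a double bond.

What is new in the products is a three-membered ring of C8, C4 and O5, which keeps the cyano group and the trifluoromethyl group on their carbons, and trifluoroacetic acid, with the former H5 on O2.

Electronic energies in the gas phase, barriers from the separated molecules; both levels on geometries from B3LYP-D3(BJ)/def2-SVP. +3.4 kcal/mol: by so much this step's barrier moves from B3LYP-D3(BJ)/def2-SVP, 15.2 kcal/mol, to B3LYP-D3(BJ)/def2-TZVP, 18.6 kcal/mol. Among the 176 steps of its class computed alike the median move is +1.9 kcal/mol; between +0.8 kcal/mol and +3.0 kcal/mol lie eight of ten: this step lies over the upper end of that span. A next step of this class computed alike: its barrier at B3LYP-D3(BJ)/def2-SVP plus the class's median, give or take 1.1 kcal/mol, is what to expect at B3LYP-D3(BJ)/def2-TZVP: it held in eight of ten or more of these steps. On this step itself 15.2 kcal/mol with the median added gives 17.1 kcal/mol, 1.5 kcal/mol from the 18.6 kcal/mol at B3LYP-D3(BJ)/def2-TZVP: outside that allowance; without the median added the miss is 3.4 kcal/mol; this step is one of the 176 steps counted.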